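What the forecaster could see: the structures at both ends, the bonds that change, the level and the medium. What it could not see: any number from the calculation. These notes run in that order: structures, forecast, then the numbers.

The step as drawn: `C[SiH:8](C)[O:5]/[CH:2]=[CH:4]\[C:6](c1ccc(C#N)cc1)=[O:1]>>C[SiH:8](C)[O:1]/[C:6](c1ccc(C#N)cc1)=[CH:4]\[CH:2]=[O:5]`.

As drawn, from left to right, this step is a 1,5-shift of a silyl group between the two oxygens of a silyl enol ether of a 1,3-dicarbonyl compound.

Reading the drawing: Si8 carries two methyl groups and a hydrogen, and it sits on O5 on the left and on O1 on the right. So the O5-Si8 bond breaks and the O1-Si8 bond forms. Between the two oxygens runs a bridge of three carbons, C2, C4 and C6, and C6 also carries the aryl ring with its para cyano group. The drawn double bonds move with the silicon: C6-C4 rises to a double bond and C2-O5 rises to a double bond, while O1-C6 drops to a single bond and C4-C2 drops to a single bond.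

The forecaster pictured silicon between the two oxygens at the transition state, in a roughly trigonal bipyramidal arrangement with both oxygens apical. It reasoned that the barrier would come mainly from the cost of forming pentacoordinate silicon and from a partial loss of conjugation in the bridge. The forecaster argued that the cyano group would make O1 a somewhat weaker nucleophile toward silicon, and that this should push the barrier up a little. It thought the small groups on silicon would leave it easy to attack. The forecaster judged the two ends of the path to be close in character, so the transition state should sit near the middle of the path. The two silicon-oxygen distances should be nearly equal, stretched beyond a normal bond but short of broken. The forecaster expected the forming O1-Si8 to be marginally longer than the breaking O5-Si8.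

Now the transition state itself. The calculation locates it with a single imaginary frequency of 135i cm-1.

Take the bond that breaks. Silicon starts out on O5, with an O5-Si8 distance of 1.73 Å at the reactant end of the path. Next comes an O5-Si8 distance of 1.92 Å at the transition state. The forecast of 1.90 Å for O5-Si8 came out 0.02 Å too short, which counts as a hit.

Then the bond that forms. On the other oxygen, the optimised structure has an O1-Si8 distance of 1.94 Å. The forecast of 1.95 Å for O1-Si8 came out 0.01 Å too long, which counts as a hit. Side by side, O1-Si8 at the transition state, 1.94 Å, and O5-Si8, 1.92 Å, are about the same. The new bond finishes with an O1-Si8 distance of 1.72 Å at the product end of the path.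

Distances alone leave open how far each bond has got, so bond orders come next. By bond order is meant the Wiberg bond order in the IAO basis, by charge the IAO charge, at B3LYP-D3(BJ)/def2-SVP. Around silicon the calculation has an O1-Si8 bond order of 0.44 at the transition state and an O5-Si8 bond order of 0.45. The bridge shows a C6-C4 bond order of 1.31 and a C2-O5 bond order of 1.43. Beside them stand an O1-C6 bond order of 1.40 and a C4-C2 bond order of 1.40.

How far has each silicon-oxygen bond come? O1-Si8 has covered 61% of the way to its product bond order, and O5-Si8 has covered 37% of the way to its product bond order. The two forming and breaking bonds have made 49% of their change in bond order on average. And the motion across the top of the path? O1-Si8 makes up 49% of the stretching of the two forming and breaking bonds in the imaginary mode, and O5-Si8 makes up 51% of the stretching of the two forming and breaking bonds in the imaginary mode. On the look of the transition state, the blind forecast that the transition state would be central holds: this is a central transition state.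

That leaves the energies. Energies are given in electronic energy at ωB97X-D/def2-SVP//B3LYP-D3(BJ)/def2-SVP in the gas phase, unless something else is named, and a barrier is counted from the minimum at the reactant end of the path. For the shift from end to end there is a 0.9 kcal/mol reaction energy in electronic energy between the minima at the two ends of the path at ωB97X-D/def2-SVP//B3LYP-D3(BJ)/def2-SVP in the gas phase. The climb to the transition state is a barrier in electronic energy above the minimum at the reactant end of the path at ωB97X-D/def2-SVP//B3LYP-D3(BJ)/def2-SVP in the gas phase that comes to 8.7 kcal/mol. The blind forecast of 19.0 kcal/mol for the barrier in electronic energy above the minimum at the reactant end of the path at ωB97X-D/def2-SVP//B3LYP-D3(BJ)/def2-SVP in the gas phase came out 10.3 kcal/mol too high.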